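`C[C:2](=[O:6])[C:9](c1cccnc1)=[C:8]=[O:10].[CH2:4]=[O:3]>>C[C:2]1=[C:9](c2cccnc2)[C:8](=[O:10])[O:3][CH2:4][O:6]1`

`C[C:2](=[O:6])[C:9](c1ccccn1)=[C:8]=[O:10].[CH2:4]=[O:3]>>C[C:2]1=[C:9](c2ccccn2)[C:8](=[O:10])[O:3][CH2:4][O:6]1`

The two reactions shown share their class: either one, taken from left to right as drawn, is a [4+2] cycloaddition of an alpha-oxoketene with a carbonyl compound to a 1,3-dioxin-4-one.

Both reactions share the same partner and the same reacting frame. On the left-hand side, formaldehyde brings C4 double-bonded to O3, and the ketene has C8 double-bonded to both C9 and O10. C9 also carries an acetyl group, whose carbonyl is C2 double-bonded to O6. The right-hand side of each reaction is one molecule, a six-membered ring of C2, C9, C8, O3, C4 and O6, with O10 outside the ring as the carbonyl oxygen on C8. Two bonds form: O6-C4 and C8-O3 are new, and they close the ring. C2-C9 rises to a double bond, while O6-C2, C9-C8 and C4-O3 each drop to a single bond. The one changed group is the pyridyl ring. On both sides of each reaction it stands directly on C9, an atom whose bonds change, and next to C2 and C8. Its ring nitrogen lies further off: three bonds from C9 in the 3-pyridyl member and two bonds from C9 in the 2-pyridyl member.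

The same structures, those optimised at B3LYP-D3(BJ)/def2-SVP, are used at both levels; only the level changes; the reaction energies stay electronic and in the gas phase; both reaction energies are defined alike: the difference between the separate, relaxed molecules of the two sides, with the left-hand side subtracted; lower means further towards the negative; at 1.0 kcal/mol or less apart, two reaction energies are too close to call. The 3-pyridyl member's reaction energy at B3LYP/def2-SVP amounts to -33.7 kcal/mol, the 2-pyridyl member's to -30.4 kcal/mol: a difference of 3.3 kcal/mol, and the 3-pyridyl member lies lower. Taken at B3LYP-D3(BJ)/def2-SVP, the reaction energy is -38.4 kcal/mol in the 3-pyridyl member's case and -35.0 kcal/mol in the 2-pyridyl member's; the difference comes to 3.4 kcal/mol, and the lower value belongs to the 3-pyridyl member. The 2-pyridyl member's reaction energy less the 3-pyridyl member's equals the energy of an exchange on paper, in which the 2-pyridyl member's reaction runs forwards and the 3-pyridyl member's backwards. As the level changes, the 3-pyridyl member's reaction energy shifts by -4.7 kcal/mol, the 2-pyridyl member's by -4.6 kcal/mol; that takes the difference from +3.3 kcal/mol to +3.4 kcal/mol: a change of 0.1 kcal/mol. The count for this class covers 828 pairs built from 470 reactions: by size, reaction energies shift by 5.6 kcal/mol in the median and differences change by 0.5 kcal/mol; eight in ten differences change by no more than 1.1 kcal/mol; 572 pairs can be ranked at B3LYP/def2-SVP, and at B3LYP-D3(BJ)/def2-SVP the ranking is unchanged in 503, reversed in 1 and lost, as too close, in 68; this pair was itself counted for the class. On a further pair from this class, the difference at B3LYP-D3(BJ)/def2-SVP can be put equal to the one at B3LYP/def2-SVP, a rule that is off by 1.1 kcal/mol or less eight times out of ten; of the 572 ranked pairs the ranking survives in 503; for a single reaction energy the median shift is 5.6 kcal/mol: at least twice a difference's 0.5 kcal/mol; whether either level is right in itself, these counts do not say. This pair: a change of 0.1 kcal/mol in the difference, within the 1.1 kcal/mol that covers eight pairs in ten; the 3-pyridyl member stays the lower member, at B3LYP/def2-SVP and at B3LYP-D3(BJ)/def2-SVP.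

How often such an estimate holds was counted on some computed cases of the class; for further cases it may hold less often.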